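The ring of atoms in which the bonds change, at the transition state of `CC(C)/[CH:2]=[S+:6]/[O-:7].FC(F)(F)[C:4]#[CH:1]>>CC(C)[C@H:2]1[S:6][O:7][C:4](C(F)(F)F)=[CH:1]1`, has five members: C2, S6, O7, C4 and C1, in that order around it. Three of them come from `CC(C)/[CH:2]=[S+:6]/[O-:7]`. There C2 carries a hydrogen and an isopropyl group and is doubly bonded to S6; S6 bears a formal positive charge and is singly bonded to O7, which bears a formal negative charge. The chain of C2, S6 and O7 is thus a three-atom unit with C2 and O7 as its ends. The other two ring members come from `[CH:1]#[C:4]C(F)(F)F`, where C1 carries a hydrogen, C4 carries the trifluoromethyl group, and a triple bond joins the two carbons.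

Bring the ends of the three-atom unit to the two alkyne carbons and a ring closes. In the drawn product C2 is attached to C1 and O7 to C4, so the trifluoromethyl group stands on the carbon that holds oxygen and the isopropyl group on the carbon that holds sulfur. Two bonds form: C2-C1 and O7-C4. In the same step C2-S6 drops to a single bond and C1-C4 drops to a double bond. S6 stays attached to C2 and to O7, and the drawn product bears no formal charge on either atom. C2 now has four different neighbours, which makes it a stereocentre. The hydrogens on C1 and C2 stay in place, and the isopropyl and trifluoromethyl groups take no part in the bond changes as drawn. The drawn product is a five-membered ring with sulfur and oxygen as neighbours and one carbon-carbon double bond. How high is the barrier of this step?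

Each number in a solvent rests on single points at the gas-phase geometries, in electronic energy at B3LYP-D3(BJ)/def2-SVP, and is set against the gas phase; the barrier is counted from the complex of the two partners; up to 0.5 kcal/mol counts as about the same. The calculation assigns this step a barrier of 13.1 kcal/mol in the gas phase. With the conductor-like model, acetonitrile raises the barrier by 1.1 kcal/mol; toluene raises it by 0.6 kcal/mol. With SMD, acetonitrile raises the barrier by 0.6 kcal/mol; toluene raises it by 0.2 kcal/mol: the second counts as about the same as in the gas phase. The conductor-like model and SMD lie within 0.5 kcal/mol of each other in the barrier, for each solvent. The charges are IAO charges. The labelled atoms are C2, S6 and O7 of the three-atom unit and C4 and C1 of the alkyne, and the bonds that change at them are C2-C1, O7-C4, C2-S6, C1-C4 and S6-O7. The labelled atoms bear 0.38 e less charge, whatever its sign, at the transition state than at the reactant end of the path. In every 100 steps computed alike whose labelled atoms bear over 0.10 e less charge, signs aside, at the transition state, acetonitrile in the conductor-like model lowers the barrier in 31, raises it in 32 and leaves it about the same in 37: this step belongs to the 32 with the higher barrier; in SMD acetonitrile raises this step's barrier. The def2-SVP basis is too small for the bonds of oxidised sulfur. With the geometries unchanged, a better level, ωB97M-V/def2-TZVP, gives this step a gas-phase barrier of 20.5 kcal/mol.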